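On sight of `CC(C)(C)[C@@H:9]1[O:3][C:2](=O)[C:4]1(C)C>>CC(C)(C)[CH:9]=[O:3].C[C:4](C)=[C:2]=O`, the forecaster thought of a lactone ring that would fall apart into two unsaturated fragments. As drawn, from left to right, this step is a [2+2] cycloreversion of a beta-lactone to a ketene and a carbonyl compound. The drawn lactone has a four-membered ring. Its atoms are C9, O3, C2 and C4. C2 carries the exocyclic carbonyl oxygen, C4 carries two methyl groups, and C9 carries a tert-butyl group and one hydrogen. Two ring bonds break, C4-C9 and O3-C2. C4-C2 rises to a double bond in the ketene `CC(C)=C=O`, and C9-O3 rises to a double bond in the aldehyde `CC(C)(C)C=O`.

The forecaster reasoned that two ring bonds would have to go while the two new pi bonds developed only late. The forecaster judged that the ketene and the aldehyde would lie above the lactone in energy. The forecaster inferred a figure for the barrier from these two thoughts.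

The two ring bonds were next. The forecaster thought C4-C9 would be the weaker bond to stretch. It reasoned that the two methyl groups on C4 and the tert-butyl group on C9 would favour the elongation of that bond. The forecaster assumed that O3-C2 would stay tied to the ester unit and its exocyclic carbonyl. It expected O3-C2 to be only moderately stretched at the saddle point and C4-C9 to be stretched further.

Then came the place of the saddle point on the path. The forecaster inferred that the saddle point should sit on the late side. It reasoned that the double bonds would form only as the ring opened. It pictured a structure that should resemble the separating fragments.

What has to be known before any of this can be weighed? Three things at the least: how high the climb is, where the two ring bonds stand at its top, and how far the bonding has shifted there. Barriers are counted from the minimum at the reactant end of the path; unless something else is named they are given in electronic energy, in the gas phase, at ωB97M-V/def2-TZVP//B3LYP-D3(BJ)/def2-SVP.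

A careful reader asks about the surroundings before asking about the height. Does a surrounding medium move the climb at all? Going from the gas phase to the SMD (solvation model based on density) continuum model of toluene at B3LYP-D3(BJ)/def2-SVP, in electronic energy, moves the barrier, counted from the reactant at its lowest located minimum, by 0.7 kcal/mol, which counts as about the same. Going from the gas phase to the SMD (solvation model based on density) continuum model of acetonitrile at B3LYP-D3(BJ)/def2-SVP, in electronic energy, raises the barrier, counted from the reactant at its lowest located minimum, by 1.4 kcal/mol.

Next, the height itself, put to several functionals on one set of geometries. In the calculation, the barrier in electronic energy above the minimum at the reactant end of the path in the gas phase, always with the saddle point and the minima on both sides as optimised at B3LYP-D3(BJ)/def2-SVP, comes to 55.2 kcal/mol at B3LYP-D3(BJ)/def2-SVP, 54.2 kcal/mol at B3LYP-D3(BJ)/6-31G(d), 58.3 kcal/mol at M06-2X/def2-TZVP, 64.7 kcal/mol at ωB97X-D/def2-SVP and 59.7 kcal/mol at ωB97M-V/def2-TZVP. The blind forecast of 47.0 kcal/mol for the barrier in electronic energy above the minimum at the reactant end of the path at ωB97M-V/def2-TZVP//B3LYP-D3(BJ)/def2-SVP in the gas phase came out 12.7 kcal/mol too low.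

And what does the far end of the path cost? Next comes a reaction energy in electronic energy between the minima at the two ends of the path at ωB97M-V/def2-TZVP//B3LYP-D3(BJ)/def2-SVP in the gas phase that comes to 28.8 kcal/mol. Is there a resting point anywhere on the way? The path has a single stage.

Now the ring bonds, one at a time, beginning with the carbon-carbon bond. The calculation takes it from C4-C9 at 1.57 Å at the reactant end of the path to C4-C9 at 2.25 Å at the transition state. The forecast of 2.25 Å for C4-C9 came out exactly right, which counts as a hit. The carbon-oxygen ring bond comes second in this account. It runs from O3-C2 at 1.36 Å at the reactant end of the path to O3-C2 at 1.90 Å at the transition state. The forecast of 1.75 Å for O3-C2 came out 0.15 Å too short, which counts as a hit.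

What motion crosses the top? The optimised structure has a single imaginary frequency of 539i cm-1. Of the stretching of the two breaking bonds in the imaginary mode, O3-C2 makes up 76%.

Distances alone leave a question open: how much bonding survives in those stretched bonds? By bond order is meant the Wiberg bond order in the IAO basis, by charge the IAO charge, at B3LYP-D3(BJ)/def2-SVP. The bond order of C4-C9 at the transition state, 0.31, and that of O3-C2, 0.34, are about the same. The other pair of bonds stands at a bond order of 1.34 for C4-C2 at the transition state and a bond order of 1.38 for C9-O3.

Has charge moved as well? Each atom has to be read against its own starting value. The aldehyde carbon shows a charge of 0.09 e on C9 at the reactant end of the path and then a charge of 0.25 e on C9 at the transition state. The aldehyde oxygen shows a charge of -0.37 e on O3 at the reactant end of the path and then a charge of -0.47 e on O3 at the transition state. The ketene end carrying the methyl groups has a charge of -0.03 e on C4 at the reactant end of the path and then a charge of -0.14 e on C4 at the transition state. The ketene carbon bound to the carbonyl oxygen has a charge of 0.52 e on C2 at the reactant end of the path and then a charge of 0.46 e on C2 at the transition state.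

One question remains: how far along is each breaking bond? C4-C9 has made 67% of its change in bond order, and O3-C2 has made 68% of its change in bond order. O3-C2 and C4-C9 are about equally far along at the transition state. The two breaking bonds have made 68% of their change in bond order on average at the transition state. The blind forecast that the transition state would be late holds: the saddle point is late.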